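Look at what sits on and next to the reacting atoms in this drawing: `[BH3-:1][NH3+:4].C[C:3](C)=[N:2]c1ccco1>>[BH2:1][NH2:4].C[CH:3](C)[NH:2]c1ccco1`. The step drawn here, read from left to right, is a transfer of two hydrogens from an amine borane to an imine. Which atoms do you watch on the left? In the amine borane, B1 and N4 are joined by a single bond and each carries three hydrogens; B1 has a formal negative charge and N4 a formal positive charge. H1 is one of the hydrogens on B1, and H4 is one of those on N4. And the imine? Its C3 bears two methyl groups and is doubly bonded to N2, and N2 bears a furan ring through the carbon next to the ring oxygen. What changes, then? H1 passes from B1 to C3: B1-H1 breaks and H1-C3 forms. H4 passes from N4 to N2: H4-N4 breaks and H4-N2 forms. C3-N2 drops to a single bond. What do you have on the right? C3 carries two methyl groups, the former H1 and N2, while N2 carries C3, the former H4 and the ring. In the other product, B1 and N4 each have two hydrogens and are drawn without formal charges. Every structure stays as optimised in the gas phase; a solvent model changes the energy alone; barriers are told in electronic energy, at B3LYP-D3(BJ)/def2-SVP; the zero of every barrier is the separated molecules. This step's barrier stands at 5.3 kcal/mol in the gas phase and at 11.0 kcal/mol in a conductor-like polarizable continuum model of toluene; the shift with the change of medium is +5.7 kcal/mol. In the class as counted, 117 steps, the same change of medium shifts the barrier by +5.2 kcal/mol in the median, and by +3.7 kcal/mol to +6.1 kcal/mol in eight of ten; this step, itself counted, lies within that span. When a further step of the class is taken up, the estimate of the barrier in the conductor-like model of toluene is the value in the gas phase plus 5.2 kcal/mol, plus or minus 1.5 kcal/mol (so far does the span reach from its median); the margin tells how well the one medium's barrier can stand in for the other's, nothing on the continuum model's accuracy. Worked through for this step, 5.3 kcal/mol plus 5.2 kcal/mol equals 10.5 kcal/mol; the calculation in the conductor-like model of toluene gives 11.0 kcal/mol, and that leaves 0.5 kcal/mol, inside the margin; the barrier in the gas phase, left as it is, lies 5.7 kcal/mol from the value computed in the conductor-like model of toluene.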